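Notes to self on the break-up of `C[C:7]1=[C:8](O)[C:6](=O)[O:4]1`. Two ring bonds go: C6-C8 breaks and C7-O4 breaks. What is left of the ring is two pieces. C7 and C8 stay joined and end up as the triple bond of `C[C:7]#[C:8]O`, with the methyl group on C7 and the hydroxyl group on C8. C6 and O4 stay joined and leave as `O=[C:6]=[O:4]`, where C6 carries its old carbonyl oxygen as well as O4. In the drawn structures C6-O4 rises to a double bond. At the saddle point the reacting atoms C6, C8, C7 and O4 form a ring of four atoms.

The saddle point and the minima on both sides of it were optimised at B3LYP-D3(BJ)/def2-SVP in the gas phase. Every other level here is a single point on those geometries. Questions to keep open while reading on: how high is the climb to this saddle point? How much does that number move when the level is changed? Which way does it move for each level?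

Convention before any number: energies are given in electronic energy at B3LYP-D3(BJ)/def2-SVP in the gas phase, unless something else is named, and a barrier is counted from the minimum at the reactant end of the path.

Shifts come ahead of the absolute values, one level at a time, starting with the level that shares the basis set of the geometry's own level. The calculation gives that going from B3LYP-D3(BJ)/def2-SVP to B3LYP/def2-SVP//B3LYP-D3(BJ)/def2-SVP, in electronic energy in the gas phase, moves the barrier, counted from the minimum at the reactant end of the path, by 0.8 kcal/mol, which counts as about the same. Next level, also with a change of basis set: going from B3LYP-D3(BJ)/def2-SVP to M06-2X/def2-TZVP//B3LYP-D3(BJ)/def2-SVP, in electronic energy in the gas phase, raises the barrier, counted from the minimum at the reactant end of the path, by 7.3 kcal/mol. For the remaining level the calculation gives that going from B3LYP-D3(BJ)/def2-SVP to ωB97M-V/def2-TZVP//B3LYP-D3(BJ)/def2-SVP, in electronic energy in the gas phase, raises the barrier, counted from the minimum at the reactant end of the path, by 5.4 kcal/mol.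

Now the barriers themselves, in that same order of levels. According to the calculations, with the saddle point and the minima on both sides kept as optimised at B3LYP-D3(BJ)/def2-SVP, the barrier in electronic energy above the minimum at the reactant end of the path in the gas phase comes to 32.6 kcal/mol at B3LYP-D3(BJ)/def2-SVP, 33.5 kcal/mol at B3LYP/def2-SVP, 39.9 kcal/mol at M06-2X/def2-TZVP and 38.1 kcal/mol at ωB97M-V/def2-TZVP.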